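Which bonds have to be made and which broken, going by the atom labels? Start from the reaction as drawn: `CO[c:5]1[cH:9][cH:4]c(=O)o[cH:6]1.CS[C:2]#[C:1]C>>CO[C:5]1=[CH:9][C@H:4]2C(=O)O[C@@H:6]1[C:1](C)=[C:2]2SC`. As drawn, from left to right, this step is a Diels-Alder reaction of a 2-pyrone with an alkyne.

Two bonds are new on the product side, C4-C2 and C6-C1, and no pair of bonded atoms comes apart. What is the ring on the left? It is a six-membered lactone, made up of C5, C9, C4, the carbonyl carbon, the ring oxygen and C6. C5 carries a methoxy group, and C4 and C6 each carry a hydrogen. C4 is bonded to the carbonyl carbon, C6 to the ring oxygen. And its partner? That is an alkyne with the triple bond C2-C1, a methylthio group on C2 and a methyl group on C1. C4 bonds to the sulfur-bearing carbon, and C6 to the methyl-bearing one. Within the pyrone ring, C4-C9 drops to a single bond, C5-C6 drops to a single bond, and C9-C5 rises to a double bond. C2-C1 stands as a double bond in the product. What do you have on the right? A single bicyclic lactone with C4 and C6 as bridgeheads, joined by three bridges of two atoms each: C9 and C5, C2 and C1, and the carbonyl carbon with the ring oxygen.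

The two levels differ in how the energy is computed, not in the structures: the geometries are those of B3LYP-D3(BJ)/def2-SVP; each reaction energy is taken between the separate, relaxed molecules of the two sides; the comparison is of electronic energies in the gas phase. From B3LYP-D3(BJ)/def2-SVP to ωB97M-V/def2-TZVP this step's reaction energy goes from -42.8 kcal/mol to -45.1 kcal/mol: a shift of -2.3 kcal/mol. Among the 389 steps counted for this class, the median shift is -2.1 kcal/mol, with eight of ten between -3.2 kcal/mol and -1.2 kcal/mol; this step is among those counted and lies inside that span. On a further step of the class, the estimate of the reaction energy at ωB97M-V/def2-TZVP is the value at B3LYP-D3(BJ)/def2-SVP less 2.1 kcal/mol, with a margin of 1.1 kcal/mol (how far that span reaches from its median); such a margin covers the move from one level to the other and says nothing of the error left at the second. This step by the rule: -42.8 kcal/mol less 2.1 kcal/mol comes to -44.9 kcal/mol; the value computed at ωB97M-V/def2-TZVP is -45.1 kcal/mol, a gap of 0.2 kcal/mol, inside the margin.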